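`[H]/N=[C:9]([O:2]C)/[CH:5]=[CH:3]/C`

An imine nitrogen with one hydrogen and a methoxy group both sit on C9, next to an alkene whose other end, C3, bears a methyl group: `[H]/N=[C:9]([O:2]C)/[CH:5]=[CH:3]/C>>C[O:2][CH:3](C)[CH:5]=[C:9]=N`. In this step, as in every member of its class, a carbon-oxygen bond forms, a carbon-oxygen bond breaks, a carbon-carbon single bond becomes a double bond and a carbon-carbon double bond becomes a single bond; the members are steps that start from one molecule, all from two public data sets and recomputed here. The sorting looks at the changing bonds and at which of them share an atom, at nothing beyond in the molecule; the members hold up to 10 non-hydrogen atoms. The starting molecule is an imidate. C9 has three neighbours: the nitrogen by a double bond, and O2 and C5 each by a single bond. O2 bears a methyl group. C5 and C3 are joined by a double bond, each of them with one hydrogen, and the methyl group on C3 ends the chain. The oxygen is the atom that travels: C9-O2 breaks and C3-O2 forms in the same step, which carries the methoxy group from one end of the stretch C9, C5, C3 to the other. C5-C3 drops to a single bond and C9-C5 rises to a double bond. At the saddle point the reacting atoms O2, C9, C5 and C3 form a ring of four atoms. The product is a ketenimine: C9 now stands between two double bonds, one to C5 and one to the nitrogen, and C3 now bears the methoxy group, the methyl group and one hydrogen. The geometries come from B3LYP-D3(BJ)/def2-SVP; the barriers, electronic energies in the gas phase, count from the minimum at the reactant end of the path. From B3LYP/def2-SVP to B3LYP-D3(BJ)/def2-SVP this step's barrier goes from 67.0 kcal/mol to 66.0 kcal/mol: by -1.0 kcal/mol. That move has a median of -0.4 kcal/mol in its class (302 steps computed alike) and runs from -1.1 kcal/mol to +0.2 kcal/mol in eight of ten: this step lies inside that span. In the median the class hardly moves, by -0.4 kcal/mol: what matters is the allowance; the barrier at B3LYP-D3(BJ)/def2-SVP of a next step computed alike is estimated by its barrier at B3LYP/def2-SVP with the class's median added, give or take 0.7 kcal/mol: the sum lay that near in eight of ten or more of the steps counted. Taken as it is, this step's barrier at B3LYP/def2-SVP misses the one at B3LYP-D3(BJ)/def2-SVP by 1.0 kcal/mol; the sum with the median, 66.6 kcal/mol, is 0.6 kcal/mol off, within the allowance. This step is itself among the 302 steps counted.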